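Which groups sit on the reacting atoms? In the azide `CSc1ccc([N:7]=[N+:8]=[N-:1])cc1`, N7 carries a benzene ring, and the methylthio group stands para to N7 on that ring. N7 is bonded to N8, the middle nitrogen of the chain, which bears a formal positive charge. N1, at the end of the chain, bears a formal negative charge and has no substituent. In the alkyne `CO[C:3]#[CH:9]`, C3 carries a methoxy group through its oxygen, and C9 carries a hydrogen.

What does the step do with these two molecules? It is drawn as `CSc1ccc([N:7]=[N+:8]=[N-:1])cc1.CO[C:3]#[CH:9]>>CO[c:3]1[n:1][n:8][n:7](-c2ccc(SC)cc2)[cH:9]1`.

The step drawn here, read from left to right, is a 1,3-dipolar cycloaddition of an azide to an alkyne.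

Which bonds are new on the product side? Two bonds form. N7-C9 joins the nitrogen bearing the benzene ring to the alkyne carbon bearing the hydrogen. N1-C3 joins the end nitrogen to the alkyne carbon bearing the methoxy group.

Which bonds are gone? The drawing marks no bond as broken, and no atom leaves its partner. What is gone is the triple bond of the alkyne: C9 and C3 are neighbours on the product side, joined by a ring bond.

What is the product? The two molecules have become one, `CO[c:3]1[cH:9][n:7](-c2ccc(SC)cc2)[n:8][n:1]1`, with a five-membered triazole ring of two carbons and three nitrogens. Read round that ring, the order of atoms is C3, N1, N8, N7, C9. The formal charges of the azide are absent from the product as drawn.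

Both levels are run on one set of geometries, from B3LYP-D3(BJ)/def2-SVP; by reaction energy is meant the difference between the separate, relaxed molecules of the two sides; the energies are electronic, in the gas phase.

At M06-2X/def2-TZVP this step's reaction energy is -76.4 kcal/mol; at ωB97M-V/def2-TZVP it is -80.2 kcal/mol: a shift of -3.8 kcal/mol.

Among the 427 steps counted for this class, the shift has its median at -3.5 kcal/mol; -4.5 kcal/mol to -3.1 kcal/mol holds eight of ten; this step, one of those counted, lies inside that span.

On a further step of the class, take 3.5 kcal/mol off its reaction energy at M06-2X/def2-TZVP to estimate the one at ωB97M-V/def2-TZVP, usually to within 1.0 kcal/mol (how far that span reaches from its median); that margin is on the change of level alone.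

Worked on this step, -76.4 kcal/mol less 3.5 kcal/mol makes -79.9 kcal/mol; the value computed at ωB97M-V/def2-TZVP is -80.2 kcal/mol; the difference, 0.3 kcal/mol, is inside the margin.

How often such an estimate holds was counted on some computed cases of the class; for further cases it may hold less often.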